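`FC(F)(F)[C:5]1=[C:4](C(F)(F)F)[C@@:6]2(c3ccco3)O[C@@H:3]1[CH:7]=[CH:2]2`

Let us stand at the board and read the drawing before anything else. C6 carries a furan ring and sits next to C4. C4 and C5 each carry a trifluoromethyl group. C3 carries a hydrogen and sits next to C5. C2 and C7 carry one hydrogen each and nothing else. C6 and C3 are the two bridgeheads, and the bridging oxygen links them. Here is the step as we draw it: `FC(F)(F)[C:5]1=[C:4](C(F)(F)F)[C@@:6]2(c3ccco3)O[C@@H:3]1[CH:7]=[CH:2]2>>FC(F)(F)[c:5]1[c:4](C(F)(F)F)[c:6](-c2ccco2)o[cH:3]1.[CH:2]#[CH:7]`. As drawn, from left to right, this step is a retro-Diels-Alder loss of an alkyne from a 7-oxanorbornadiene to a furan.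

Now we go through the bonds on the board. C6-C2 and C3-C7 break, and the carbons C2 and C7 leave as the alkyne. In the drawn product, C6-C4 and C5-C3 rise to double bonds, C2-C7 rises to a triple bond, and C4-C5 drops to a single bond. The bridging oxygen stays and becomes the oxygen of the new furan ring. The furan ring on C6 stays where it is, and the two trifluoromethyl groups stay on C4 and C5.

The saddle point between these two sides and the minima on both sides were optimised at B3LYP-D3(BJ)/def2-SVP in the gas phase, and every other level we write up is a single point on those geometries. Two questions go on the board. How high is this saddle point above the reactant at each level? And what does each level give for the separated products against the reactant?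

Unless something else is named, an energy here is an electronic energy at B3LYP-D3(BJ)/def2-SVP in the gas phase, and a barrier is counted from the reactant at its lowest located minimum. For the geometry's own level, the calculation gives a barrier in electronic energy above the reactant at its lowest located minimum at B3LYP-D3(BJ)/def2-SVP in the gas phase that comes to 33.7 kcal/mol. Beside it we write a reaction energy in electronic energy between the separate, relaxed molecules of the two sides at B3LYP-D3(BJ)/def2-SVP in the gas phase that comes to 11.1 kcal/mol.

We leave the geometries untouched and change the basis set, and the next entry on the board is a barrier in electronic energy above the reactant at its lowest located minimum at B3LYP-D3(BJ)/def2-TZVP//B3LYP-D3(BJ)/def2-SVP in the gas phase that comes to 32.4 kcal/mol. Its partner for the two sides of the step is a reaction energy in electronic energy between the separate, relaxed molecules of the two sides at B3LYP-D3(BJ)/def2-TZVP//B3LYP-D3(BJ)/def2-SVP in the gas phase that comes to 5.9 kcal/mol. Going from B3LYP-D3(BJ)/def2-SVP to B3LYP-D3(BJ)/def2-TZVP//B3LYP-D3(BJ)/def2-SVP, in electronic energy in the gas phase, lowers the barrier, counted from the reactant at its lowest located minimum, by 1.3 kcal/mol.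

Another single point, with another basis set, brings us to a barrier in electronic energy above the reactant at its lowest located minimum at B3LYP/6-31G(d)//B3LYP-D3(BJ)/def2-SVP in the gas phase that comes to 35.4 kcal/mol. For the two sides we now write a reaction energy in electronic energy between the separate, relaxed molecules of the two sides at B3LYP/6-31G(d)//B3LYP-D3(BJ)/def2-SVP in the gas phase that comes to 6.8 kcal/mol. Going from B3LYP-D3(BJ)/def2-SVP to B3LYP/6-31G(d)//B3LYP-D3(BJ)/def2-SVP, in electronic energy in the gas phase, raises the barrier, counted from the reactant at its lowest located minimum, by 1.7 kcal/mol.

Two further levels go up on the board, both on the same geometries. One of them yields a barrier in electronic energy above the reactant at its lowest located minimum at M06-2X/6-311+G(d,p)//B3LYP-D3(BJ)/def2-SVP in the gas phase that comes to 35.8 kcal/mol. With it comes a reaction energy in electronic energy between the separate, relaxed molecules of the two sides at M06-2X/6-311+G(d,p)//B3LYP-D3(BJ)/def2-SVP in the gas phase that comes to 10.5 kcal/mol. Going from B3LYP-D3(BJ)/def2-SVP to M06-2X/6-311+G(d,p)//B3LYP-D3(BJ)/def2-SVP, in electronic energy in the gas phase, raises the barrier, counted from the reactant at its lowest located minimum, by 2.1 kcal/mol.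

The last entry on our list is a barrier in electronic energy above the reactant at its lowest located minimum at ωB97X-D/6-311+G(d,p)//B3LYP-D3(BJ)/def2-SVP in the gas phase that comes to 40.9 kcal/mol. We complete the line with a reaction energy in electronic energy between the separate, relaxed molecules of the two sides at ωB97X-D/6-311+G(d,p)//B3LYP-D3(BJ)/def2-SVP in the gas phase that comes to 14.2 kcal/mol. Going from B3LYP-D3(BJ)/def2-SVP to ωB97X-D/6-311+G(d,p)//B3LYP-D3(BJ)/def2-SVP, in electronic energy in the gas phase, raises the barrier, counted from the reactant at its lowest located minimum, by 7.2 kcal/mol.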